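`[H]/N=[C:2]([O:6]C)/[CH:7]=[CH:4]/C`

I start with the ring. Four atoms carry everything here: C2, C7, C4 and O6. I trace them in the starting molecule, `[H]/N=[C:2]([O:6]C)/[CH:7]=[CH:4]/C`. C2 is the imine carbon. It holds the nitrogen by a double bond, the methoxy oxygen O6 by a single bond, and C7. C7 is doubly bonded to C4, and C4 carries a methyl group. O6 has a methyl group of its own, and it keeps it.

Now the product, `C[O:6][CH:4](C)[CH:7]=[C:2]=N`. O6 sits on C4. I write down what must happen. C4-O6 forms. C2-O6 breaks. C7-C4 drops to a single bond. C2-C7 rises to a double bond. C2 is now doubly bonded on both sides, to the nitrogen and to C7. The methoxy group has moved from one end of a three-carbon chain to the other, and the ring of four atoms is closed by O6 bridging C2 and C4.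

I set my questions. Where do the two carbon-oxygen distances stand when the bonds start to change? How high is the top, and where along the path does it lie? Do the bonds change in one go or in separate stages? Where do the atoms stand at the far end?

Two conventions, then I walk. For the energies, unless something else is named, an energy here is an electronic energy at B3LYP-D3(BJ)/def2-SVP in the gas phase, and a barrier is counted from the minimum at the reactant end of the path. For the bonding measures, the charges are IAO charges and the bond orders are of Wiberg's kind, in the IAO basis.

I begin at the reactant end and look at O6 between its two carbons. In the calculation, 2% into the stretch of the path in which the bonds change, the electronic energy at B3LYP-D3(BJ)/def2-SVP in the gas phase stands at 33.1 kcal/mol above the minimum at the reactant end of the path; C4-O6 is 2.34 Å long (bond order 0.04), C2-O6 is 1.47 Å long (0.90).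

Next I ask about the shape of the journey. As computed, along the path the bonds change in one stage. I commit to that and ask when each carbon-oxygen bond reaches its midpoint. For the old bond, C2-O6 reaches half of its change at 44% of the stretch of the path in which the bonds change. For the new bond, C4-O6 reaches half of its change at 53% of that stretch.

Now the top. Where is it? On this path, the transition state comes at 50% of that stretch. And its character: judged by how far the bond changes have come, the transition state is central. I want to see O6 at that place, held between C2 and C4. There, 50% into the stretch of the path in which the bonds change, the electronic energy at B3LYP-D3(BJ)/def2-SVP in the gas phase stands at 66.0 kcal/mol above the minimum at the reactant end of the path; C4-O6 is 1.97 Å long (bond order 0.44), C2-O6 is 1.92 Å long (0.41).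

How high is that as a barrier? The path's own answer is a barrier of 66.0 kcal/mol in electronic energy above the minimum at the reactant end of the path at B3LYP-D3(BJ)/def2-SVP in the gas phase. A single-point energy on the same geometries gives a barrier of 69.0 kcal/mol in electronic energy above the minimum at the reactant end of the path at ωB97M-V/def2-TZVP//B3LYP-D3(BJ)/def2-SVP in the gas phase.

I move on to the product end. What I look at now is again O6, and the distance to the carbon it has left. At this end, 98% into the stretch of the path in which the bonds change, the electronic energy at B3LYP-D3(BJ)/def2-SVP in the gas phase stands at 34.8 kcal/mol above the minimum at the reactant end of the path; C4-O6 is 1.52 Å long (bond order 0.89), C2-O6 is 2.28 Å long (0.05).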